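What can be said before any energy is asked for? Start with the drawing of `C[C:4](=O)[CH:7](C)C`. C4 is a carbonyl carbon: it carries the carbonyl oxygen, a methyl group and C7. C7 carries one hydrogen and two methyl groups. In `O[OH:3]`, O3 carries H3 and is joined to the second oxygen, which has a hydrogen of its own. The products are `C[CH2:7]C` and `C[C:4](=O)[O:3]O`. Set the two sides against each other: C7-H3 forms and C4-O3 forms; O3-H3 breaks and C7-C4 breaks. The hydrogen H3 passes from O3 to C7, and O3 takes the place of C7 on C4.

At the saddle point, C4, C7, O3 and H3 form a ring of four atoms. The saddle point and the minima on both sides were optimised at B3LYP-D3(BJ)/def2-SVP, and every other level named here is a single point on those geometries. A barrier belongs to a level, so what has to be known? How high is this barrier at each level, what separates the two sides, and by how much does each barrier differ from the one at the level of the geometries? Barriers are counted from the separated molecules; unless something else is named they are given in electronic energy, in the gas phase, at B3LYP-D3(BJ)/def2-SVP.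

The reference for all that comes is a barrier of 54.4 kcal/mol in electronic energy above the separated molecules at B3LYP-D3(BJ)/def2-SVP in the gas phase. What does the first single point say? It yields a barrier of 58.6 kcal/mol in electronic energy above the separated molecules at B3LYP/def2-SVP//B3LYP-D3(BJ)/def2-SVP in the gas phase. And with another functional and another basis set? That single point yields a barrier of 64.2 kcal/mol in electronic energy above the separated molecules at M06-2X/def2-TZVP//B3LYP-D3(BJ)/def2-SVP in the gas phase. One level remains, and its single point yields a barrier of 63.6 kcal/mol in electronic energy above the separated molecules at ωB97M-V/def2-TZVP//B3LYP-D3(BJ)/def2-SVP in the gas phase.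

What, then, separates the two sides of the reaction? The level of the geometries has a -18.2 kcal/mol reaction energy in electronic energy between the separate, relaxed molecules of the two sides at B3LYP-D3(BJ)/def2-SVP in the gas phase. The single points, in the same order, bring a -20.6 kcal/mol reaction energy in electronic energy between the separate, relaxed molecules of the two sides at B3LYP/def2-SVP//B3LYP-D3(BJ)/def2-SVP in the gas phase, then a -15.1 kcal/mol reaction energy in electronic energy between the separate, relaxed molecules of the two sides at M06-2X/def2-TZVP//B3LYP-D3(BJ)/def2-SVP in the gas phase. The last level brings a -15.1 kcal/mol reaction energy in electronic energy between the separate, relaxed molecules of the two sides at ωB97M-V/def2-TZVP//B3LYP-D3(BJ)/def2-SVP in the gas phase.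

How large is each shift of the barrier, and in which direction? Take the level with the same basis set as the geometries. In electronic energy in the gas phase, the change from B3LYP-D3(BJ)/def2-SVP to B3LYP/def2-SVP//B3LYP-D3(BJ)/def2-SVP raises the barrier, counted from the separated molecules, by 4.2 kcal/mol. The next level differs from that of the geometries in both functional and basis set. In electronic energy in the gas phase, the change from B3LYP-D3(BJ)/def2-SVP to M06-2X/def2-TZVP//B3LYP-D3(BJ)/def2-SVP raises the barrier, counted from the separated molecules, by 9.8 kcal/mol. The last level keeps the basis set of the one before it and has another functional. In electronic energy in the gas phase, the change from B3LYP-D3(BJ)/def2-SVP to ωB97M-V/def2-TZVP//B3LYP-D3(BJ)/def2-SVP raises the barrier, counted from the separated molecules, by 9.2 kcal/mol.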